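`CCC(=O)[C:7]1=[CH:6][C:8](=O)[C:9](=[O:1])[O:5]1`

Two neighbouring ring carbons, C8 and C9, each carry a carbonyl oxygen, and C7 carries a propanoyl group, in this reaction: `CCC(=O)[C:7]1=[CH:6][C:8](=O)[C:9](=[O:1])[O:5]1>>CCC(=O)[C:7]([CH:6]=[C:8]=O)=[O:5].[C-:9]#[O+:1]`. The step drawn here, read from left to right, is a loss of carbon monoxide from a furan-2,3-dione to an alpha-oxoketene.

The starting molecule has a ring of five atoms: O5, C7, C6, C8 and C9. O5 links C7 to C9, and it is the one oxygen in the ring. C9 is an ester carbonyl carbon: it holds O1 by a double bond and has single bonds to O5 and C8. C8 is a ketone carbon inside the ring, with an oxygen of its own that carries no label, and it has single bonds to C9 and C6. C6 bears the one hydrogen on the ring and is doubly bonded to C7. Three things meet on C7: O5, the double bond to C6, and the propanoyl group outside the ring. The ethyl end of that group and its carbonyl take no part in the bond changes as drawn.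

Two bonds break, O5-C9 and C9-C8, and both belong to C9. That carbon leaves with O1 as a molecule of carbon monoxide, and C9-O1 rises to a triple bond. O5 stays on C7, where O5-C7 rises to a double bond and makes a new ketone beside the propanoyl carbonyl. C6-C7 drops to a single bond. C8-C6 rises to a double bond, and C8, still holding its own oxygen, becomes the central carbon of the new ketene end of an open chain.

On geometries from B3LYP-D3(BJ)/def2-SVP throughout: electronic energies in the gas phase, with barriers from the reactant at its lowest located minimum. -3.2 kcal/mol: by so much this step's barrier moves from B3LYP-D3(BJ)/def2-SVP, 24.4 kcal/mol, to B3LYP-D3(BJ)/def2-TZVP, 21.2 kcal/mol. The 219 steps of its class computed alike show -3.4 kcal/mol in the median for that change, eight of ten between -4.3 kcal/mol and -2.9 kcal/mol: this step lies inside that span. Add the class's median to a barrier at B3LYP-D3(BJ)/def2-SVP: in eight of ten or more of these steps the sum lay within 0.9 kcal/mol of the barrier at B3LYP-D3(BJ)/def2-TZVP; on a next step of the class allow for as much. For this step the sum is 21.0 kcal/mol and the barrier at B3LYP-D3(BJ)/def2-TZVP 21.2 kcal/mol: 0.2 kcal/mol apart, within the allowance.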